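How far along its path does the saddle point lie when this sulfide meets a peracid?

Good question, and we can take it patiently. Start at the reactant end of the path, before any bond has started to change. The two partners stand on the left of this scheme and the two products on the right: `C1CC[S:1]C1.C[C:3](=[O:9])[O:2][OH:6]>>C1CC[S:1](=[O:6])C1.C[C:3]([OH:9])=[O:2]`. The step drawn here, read from left to right, is an oxidation of a sulfide or thiophene at sulfur by a peracid.

Let us go through the left side atom by atom. The sulfide `C1CC[S:1]C1` is tetrahydrothiophene, a saturated five-membered ring of four carbons and one sulfur. Its sulfur, S1, sits between two methylene groups of the ring and carries no oxygen and no hydrogen.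

The peracid `C[C:3](=[O:9])[O:2][OH:6]` is peracetic acid. Its carbon C3 bears a methyl group, holds O9 by a double bond and holds O2 by a single bond. O2 is joined to O6, and O6 carries the hydrogen H6. So the chain runs from C3 through O2 and O6 to H6, with O9 standing on C3.

Now compare the right side. The sulfoxide `[O:6]=[S:1]1CCCC1` has the same five-membered ring, and its sulfur now carries an oxygen. That oxygen is O6, the one that carried the hydrogen at the end of the peracid's chain. The other product, `C[C:3](=[O:2])[OH:9]`, is acetic acid, with the methyl group still on C3.

From these structures we can write down what must change. Two bonds form: S1-O6 and H6-O9. Two bonds break: O6-H6 and O6-O2. O6 thus leaves O2 for the sulfur, and H6 leaves O6 for O9.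

At C3 the two oxygens trade roles. O2-C3 rises to a double bond, and C3-O9 drops to a single bond. O9, which had no hydrogen on the left, ends as the hydroxyl oxygen of the acid, and O2 ends as its carbonyl oxygen. All of this belongs to the same step, with two molecules going in and two coming out.

Where between these two ends does the saddle point lie?

A bond's progress is the share made of its change in Wiberg bond order from end to end of the path; the energies, electronic, in the gas phase, at B3LYP-D3(BJ)/def2-SVP, count from the complex of the two partners. 13.6 kcal/mol up to the saddle point, -40.5 kcal/mol from end to end of the path. The saddle point has S1-O6 at 2.16 Å (bond order 0.45), H6-O9 at 1.67 Å (bond order 0.14), O6-H6 at 1.00 Å (bond order 0.72) and O6-O2 at 1.83 Å (bond order 0.50). On the mean the four forming and breaking bonds have come 27% of their way at the saddle point; the 74 steps of its class computed alike show a median of 26%, eight of ten between 22% and 32%: this step lies inside that span. Cut in two at their median reaction energy, -41.7 kcal/mol, these steps part so: the more downhill half has its saddle points at a median of 24%, the other half at 28%: in this class the bonds have come less far at the saddle points of the more downhill steps; this step is of the less downhill half. Beside two other classes computed alike, from the most downhill on, each with its median reaction energy and the median of how far the bonds have come at its saddle points: this step's own class, 74 steps: -41.7 kcal/mol, 26%; 174 steps of the kind a 6 pi electrocyclic ring closure: -22.7 kcal/mol, 40%; 34 steps of the kind a sulfoxide syn elimination: +1.1 kcal/mol, 50%. In this step's class the bonds have come within 6 points of the class's median in eight of ten or more of the steps: so much to allow for on a next step of the class; less far the more downhill that next step is. The def2-SVP basis is too small for the bonds of oxidised sulfur. B3LYP-D3(BJ)/def2-SVP puts this step's reaction energy too high: on the same geometries ωB97M-V/def2-TZVP gives -51.7 kcal/mol. At ωB97M-V/def2-TZVP the median reaction energy for this step's class would be about -52 kcal/mol in place of -41.7 kcal/mol. At ωB97M-V/def2-TZVP the median reaction energy for the sulfoxide syn elimination would be about +10 kcal/mol in place of +1.1 kcal/mol.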